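`C[C@@H]1[O:5][C@@H:1]1[CH:9](C)C`

Bonds to keep straight for this step: C9-H1 forms, C1-H1 breaks, C9-C1 breaks. The drawn structures also turn the single bond C1-O5 of the reactant into a double bond in the product, so C1-O5 rises to a double bond.

The whole thing is `C[C@@H]1[O:5][C@@H:1]1[CH:9](C)C>>C[C@@H]1[O+:5]=[C-:1]1.C[CH2:9]C`. The reactant `C[CH:9](C)[C@H:1]1[O:5][C@H]1C` is an epoxide: a three-membered ring of one oxygen and two carbons. One ring carbon carries a methyl group. The other ring carbon is C1, and it carries H1 and the isopropyl carbon C9. In the step, H1 leaves C1 and ends up on C9, while C9 lets go of C1. That releases the isopropyl group with its extra hydrogen as propane, `CCC`. What stays behind is `C[C@H]1[C-:1]=[O+:5]1`, still a three-membered ring as drawn, now with a formal positive charge on O5 and a formal negative charge on C1, which has no substituent left outside the ring.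

At the saddle point, C1, H1 and C9 make up a three-membered ring of reacting atoms. O5 is outside that ring, and with it the changing bond C1-O5.

The saddle point and the minima on both sides of it were optimised at B3LYP-D3(BJ)/def2-SVP, and the other levels are single points on those structures.

Questions for myself. How high is the barrier for taking propane out of an epoxide this way? By how much does the number differ at the other levels?

Convention before any energies: energies are given in electronic energy at B3LYP-D3(BJ)/def2-SVP in the gas phase, unless something else is named, and a barrier is counted from the minimum at the reactant end of the path.

Shifts come before absolute values, starting with the level whose name sits next to the geometry's own. Set against B3LYP-D3(BJ)/def2-SVP, B3LYP/def2-SVP//B3LYP-D3(BJ)/def2-SVP moves the barrier, counted from the minimum at the reactant end of the path, by 0.6 kcal/mol, which counts as about the same, both in electronic energy in the gas phase. Next is the other level. Set against B3LYP-D3(BJ)/def2-SVP, ωB97M-V/def2-TZVP//B3LYP-D3(BJ)/def2-SVP raises the barrier, counted from the minimum at the reactant end of the path, by 6.9 kcal/mol, both in electronic energy in the gas phase.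

Now the barriers themselves, same order of levels. For the extrusion the calculation finds a barrier of 89.0 kcal/mol in electronic energy above the minimum at the reactant end of the path at B3LYP-D3(BJ)/def2-SVP in the gas phase. The single point with the neighbouring name comes out as a barrier of 89.6 kcal/mol in electronic energy above the minimum at the reactant end of the path at B3LYP/def2-SVP//B3LYP-D3(BJ)/def2-SVP in the gas phase. The remaining single point yields a barrier of 95.9 kcal/mol in electronic energy above the minimum at the reactant end of the path at ωB97M-V/def2-TZVP//B3LYP-D3(BJ)/def2-SVP in the gas phase.

Reaction energies get their own paragraph, same order again. From epoxide to the product pair there is a 61.4 kcal/mol reaction energy in electronic energy between the minima at the two ends of the path at B3LYP-D3(BJ)/def2-SVP in the gas phase. Then comes a 59.1 kcal/mol reaction energy in electronic energy between the minima at the two ends of the path at B3LYP/def2-SVP//B3LYP-D3(BJ)/def2-SVP in the gas phase. To close the set, I note a 59.1 kcal/mol reaction energy in electronic energy between the minima at the two ends of the path at ωB97M-V/def2-TZVP//B3LYP-D3(BJ)/def2-SVP in the gas phase.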